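To be made and broken in `CC(N[CH:6]([OH:3])[CH3:5])[C:8](C)=[O:2]>>CC(N[CH:6]=[O:3])[C:8](C)([OH:2])[CH3:5]`: C5-C8 and O2-H3 form, C6-C5 and O3-H3 break. In this step, as in every member of its class, a carbon-carbon bond forms, a hydrogen-oxygen bond forms, a carbon-carbon bond breaks, a hydrogen-oxygen bond breaks, a carbon-oxygen single bond becomes a double bond and a carbon-oxygen double bond becomes a single bond; the members are steps that start from one molecule, all from two public data sets and recomputed here. The class takes in which changing bonds share an atom and leaves out all else in a structure; in size the members go up to 10 non-hydrogen atoms.

The reactant `C[C:8](=[O:2])C(C)N[CH:6]([CH3:5])[OH:3]` is an open chain with a ketone at one end and a carbon bearing a hydroxyl group at the other. C8 is the ketone carbon: it carries O2 as its carbonyl oxygen, a methyl group and a methine carbon, and that methine carbon bears a further methyl group and the nitrogen. The nitrogen carries one hydrogen and links to C6. C6 bears the nitrogen, one hydrogen, the hydroxyl oxygen O3 with H3 on it, and the methyl carbon C5. Two atoms, the nitrogen and the methine carbon, stand between C6 and C8 along the chain. At the saddle point the reacting atoms C5, C6, O3, H3, O2 and C8 form a ring of six atoms. C6-O3 rises to a double bond, and C8-O2 drops to a single bond. The product `CC(N[CH:6]=[O:3])[C:8](C)([CH3:5])[OH:2]` has a formamide group on the nitrogen, with C6 bearing O3 as its carbonyl oxygen. Its other new feature is a tertiary alcohol at C8, which now bears two methyl groups and the hydroxyl group O2-H3.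

The two barriers are taken from the minimum at the reactant end of the path; one level serves throughout, B3LYP-D3(BJ)/def2-SVP, for geometries and harmonic frequencies too; free energies are for an ideal gas at 1 atm, 298.15 K; in this class one molecule passes through the saddle point. A Gibbs free energy of activation adds to the electronic barrier the changes in zero-point energy, thermal enthalpy and, times minus the temperature, entropy. -2.8 kcal/mol: that is the correction of this step, whose barrier is 59.7 kcal/mol in electronic energy and 56.9 kcal/mol in free energy. 162 steps counted for the class: a median correction of -2.6 kcal/mol, four in five between -4.0 kcal/mol and -1.5 kcal/mol; this step's correction lies inside that range. To estimate a further step of this class, take 2.6 kcal/mol off its electronic barrier and expect to be within 1.4 kcal/mol, as for at least four in five counted steps. Here: 59.7 kcal/mol less 2.6 kcal/mol leaves 57.1 kcal/mol, against 56.9 kcal/mol computed: 0.2 kcal/mol apart, inside the margin.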